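What does the drawing settle? In `C[Si](C)(C)[c:1]1[cH:6][cH:4][cH:8]oc1=O` the six-membered ring holds one oxygen. C1, which carries the trimethylsilyl group, stands next to the carbonyl carbon of the lactone. C8 carries a hydrogen and is bonded to the ring oxygen. Acetylene, `[CH:7]#[CH:3]`, has only hydrogens on C7 and C3. In `C[Si](C)(C)[C@:1]12[CH:6]=[CH:4][C@H:8]([CH:3]=[CH:7]1)OC2=O`, C1-C7 is a new bond and C8-C3 is a new bond. C6-C4 rises to a double bond, C1-C6 and C4-C8 drop to single bonds, and C7-C3 drops to a double bond.

What can the structures not tell? They give no height for the barrier, and they leave open how far that height depends on the level. The saddle point and the minima on both sides were optimised at B3LYP-D3(BJ)/def2-SVP in the gas phase, and every other level here is a single point on those geometries. Energies are given in electronic energy at B3LYP-D3(BJ)/def2-SVP in the gas phase, unless something else is named, and a barrier is counted from the separated molecules.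

What does each of the other levels do to the barrier? The first check keeps the basis set of the geometry's own level: set against B3LYP-D3(BJ)/def2-SVP, B3LYP/def2-SVP//B3LYP-D3(BJ)/def2-SVP raises the barrier, counted from the separated molecules, by 8.5 kcal/mol, both in electronic energy in the gas phase. A second check stays on that basis set: set against B3LYP-D3(BJ)/def2-SVP, ωB97X-D/def2-SVP//B3LYP-D3(BJ)/def2-SVP raises the barrier, counted from the separated molecules, by 3.7 kcal/mol, both in electronic energy in the gas phase. Two levels remain, both on the other basis set. For the first of them, set against B3LYP-D3(BJ)/def2-SVP, PBE0-D3(BJ)/def2-TZVP//B3LYP-D3(BJ)/def2-SVP moves the barrier, counted from the separated molecules, by 0.4 kcal/mol, which counts as about the same, both in electronic energy in the gas phase. For the second, set against B3LYP-D3(BJ)/def2-SVP, ωB97M-V/def2-TZVP//B3LYP-D3(BJ)/def2-SVP raises the barrier, counted from the separated molecules, by 4.3 kcal/mol, both in electronic energy in the gas phase.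

Shifts alone leave the heights unstated, so how high is the barrier at each level? The calculation starts from a barrier of 19.4 kcal/mol in electronic energy above the separated molecules at B3LYP-D3(BJ)/def2-SVP in the gas phase. Next comes a barrier of 27.9 kcal/mol in electronic energy above the separated molecules at B3LYP/def2-SVP//B3LYP-D3(BJ)/def2-SVP in the gas phase. The second single point brings a barrier of 23.1 kcal/mol in electronic energy above the separated molecules at ωB97X-D/def2-SVP//B3LYP-D3(BJ)/def2-SVP in the gas phase. The third brings a barrier of 19.0 kcal/mol in electronic energy above the separated molecules at PBE0-D3(BJ)/def2-TZVP//B3LYP-D3(BJ)/def2-SVP in the gas phase. The fourth brings a barrier of 23.7 kcal/mol in electronic energy above the separated molecules at ωB97M-V/def2-TZVP//B3LYP-D3(BJ)/def2-SVP in the gas phase.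

One question is still open: how do the two sides of the step stand against each other in energy? The geometry's own level returns a -34.8 kcal/mol reaction energy in electronic energy between the separate, relaxed molecules of the two sides at B3LYP-D3(BJ)/def2-SVP in the gas phase. Next comes a -26.7 kcal/mol reaction energy in electronic energy between the separate, relaxed molecules of the two sides at B3LYP/def2-SVP//B3LYP-D3(BJ)/def2-SVP in the gas phase. The second single point brings a -40.7 kcal/mol reaction energy in electronic energy between the separate, relaxed molecules of the two sides at ωB97X-D/def2-SVP//B3LYP-D3(BJ)/def2-SVP in the gas phase. The third brings a -39.8 kcal/mol reaction energy in electronic energy between the separate, relaxed molecules of the two sides at PBE0-D3(BJ)/def2-TZVP//B3LYP-D3(BJ)/def2-SVP in the gas phase. The fourth brings a -36.4 kcal/mol reaction energy in electronic energy between the separate, relaxed molecules of the two sides at ωB97M-V/def2-TZVP//B3LYP-D3(BJ)/def2-SVP in the gas phase.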